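Notes on one pair of partners and the two ways they can join.

Start with what stands on the reacting atoms. One partner is `Clc1cccc([C:7]#[N+:3][O-:6])c1`: C7 carries the chlorophenyl ring and is triple-bonded to N3, N3 has the formal plus charge, and O6 on N3 has the formal minus charge. The other partner is `CCO[C:9]#[CH:2]`: C9 carries the ethoxy group through its oxygen, C2 carries a lone hydrogen, and a triple bond joins C9 and C2. Each partner brings two ends, C7 and O6 on one side, C9 and C2 on the other, so there are two ways to join them, and each way closes a five-membered ring in the product.

The substituted carbon at carbon path is `Clc1cccc([C:7]#[N+:3][O-:6])c1.CCO[C:9]#[CH:2]>>CCO[c:9]1[c:7](-c2cccc(Cl)c2)[n:3][o:6][cH:2]1`: C7-C9 forms, O6-C2 forms, and the product is `CCO[c:9]1[cH:2][o:6][n:3][c:7]1-c1cccc(Cl)c1`. Read around that ring: C9, C7, N3, O6, C2, back to C9. The chlorophenyl ring and the ethoxy group stand on adjacent ring carbons there. The substituted carbon at oxygen path is `Clc1cccc([C:7]#[N+:3][O-:6])c1.CCO[C:9]#[CH:2]>>CCO[c:9]1[o:6][n:3][c:7](-c2cccc(Cl)c2)[cH:2]1`: C7-C2 forms, O6-C9 forms, and the product is `CCO[c:9]1[cH:2][c:7](-c2cccc(Cl)c2)[n:3][o:6]1`. Around this ring: C9, O6, N3, C7, C2, back to C9. The ethoxy group now stands on the carbon bonded to O6, and C2 with its hydrogen lies between C9 and C7. In each product C9 keeps the ethoxy group and C7 keeps the chlorophenyl ring. The two paths use the same five atoms; what differs is which carbon of the triple bond meets C7 and which meets O6.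

The forecaster reasoned that the ethoxy group would be a strong pi donor and would polarize the reactive occupied orbital of the triple bond toward C2. The forecaster judged that C7 would be the electrophilic site of the other partner and that O6 would be its nucleophilic end. The forecaster reasoned that the best match would pair C7 with C2 and O6 with C9. The forecaster argued that the other pairing would put the chlorophenyl ring and the ethoxy group on adjacent ring carbons, and that it would join C7 to the less nucleophilic carbon of the triple bond. The forecaster expected both effects to raise that barrier. The forecaster expected that the substituted carbon at oxygen path would have the lower barrier, and it judged that the gap would be a clear one.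

Energies are given in electronic energy at ωB97M-V/def2-TZVP//B3LYP-D3(BJ)/def2-SVP in the gas phase and a barrier is counted from the separated molecules, unless something else is named. The blind forecast that the substituted carbon at oxygen path would have the lower barrier holds: the barrier in electronic energy above the separated molecules at ωB97M-V/def2-TZVP//B3LYP-D3(BJ)/def2-SVP in the gas phase on the substituted carbon at oxygen path, 13.1 kcal/mol, is lower than that on the substituted carbon at carbon path, 15.8 kcal/mol. For the size of the gap, the blind forecast of 3.5 kcal/mol for the gap by which the substituted carbon at oxygen path would lie below the other, both barriers taken in electronic energy above the separated molecules at ωB97M-V/def2-TZVP//B3LYP-D3(BJ)/def2-SVP in the gas phase, came out 0.8 kcal/mol too large, which counts as a hit.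

Next, the saddle points themselves. Bond orders are Wiberg bond orders in the IAO basis, at B3LYP-D3(BJ)/def2-SVP. At both of them the reacting atoms C7, N3, O6, C9 and C2 form a ring of five atoms. In the computed bond orders N3-O6, C7-N3 and C9-C2 each go down from one end of the path to the other, on both paths.

On the substituted carbon at carbon path the optimised structure has lengths of 2.23 Å for C7-C9 and 2.32 Å for O6-C2 at the transition state of the substituted carbon at carbon path. Beside these lengths stands a synchronicity of 0.91 at the transition state of the substituted carbon at carbon path, and on average the two forming bonds stand at 20% of their change in bond order at the transition state of the substituted carbon at carbon path.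

Turning to the substituted carbon at oxygen path, the calculation finds lengths of 2.14 Å for C7-C2 and 2.79 Å for O6-C9 at the transition state of the substituted carbon at oxygen path. The same structure comes with a synchronicity of 0.61 at the transition state of the substituted carbon at oxygen path, and on average the two forming bonds stand at 17% of their change in bond order at the transition state of the substituted carbon at oxygen path.

Now the verdict on the two barriers from their common zero. The substituted carbon at oxygen path is favoured over the substituted carbon at carbon path, of the paths computed, and the barrier in electronic energy above the separated molecules at ωB97M-V/def2-TZVP//B3LYP-D3(BJ)/def2-SVP in the gas phase of the substituted carbon at carbon path lies 2.7 kcal/mol above that of the substituted carbon at oxygen path.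

What sets the two saddle points apart? On synchronicity, the synchronicity at the transition state of the substituted carbon at oxygen path, 0.61, is smaller than that at the transition state of the substituted carbon at carbon path, 0.91. For the overall progress of the forming bonds, the mean share of their change in bond order that the two forming bonds have made at the transition state of the substituted carbon at oxygen path, 17%, and that at the transition state of the substituted carbon at carbon path, 20%, are about the same. As for position along the path, the transition state is early in both paths.

On the product side, the reaction energy in electronic energy between the separate, relaxed molecules of the two sides at ωB97M-V/def2-TZVP//B3LYP-D3(BJ)/def2-SVP in the gas phase on the substituted carbon at carbon path, -88.0 kcal/mol, is higher than that on the substituted carbon at oxygen path, -95.0 kcal/mol.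

One more pair of barriers to keep beside the others: the barrier in electronic energy above the separated molecules at B3LYP-D3(BJ)/def2-SVP in the gas phase on the substituted carbon at oxygen path, 7.2 kcal/mol, is lower than that on the substituted carbon at carbon path, 11.1 kcal/mol.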